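Which bonds have to be made and broken in `Clc1cs[c:9]([N:1]=[N+:4]=[N-:8])[n:3]1>>Clc1cs[c:9]2[n:1][n:4][n:8][n:3]12`, and what barrier does the calculation give for this step?

The step drawn here, read from left to right, is an azide-tetrazole ring closure.

The one bond to be made is N3-N8, which joins the ring nitrogen N3 to the terminal azide nitrogen N8. No bond is broken outright: C9 and N3 remain bonded to each other, and so do N4 and N8. In a Kekulé drawing, C9-N3 and N1-N4 drop to single bonds and C9-N1 rises to a double bond.

The reactant `[N-:8]=[N+:4]=[N:1][c:9]1[n:3]c(Cl)cs1` is a thiazole, a ring of five atoms with one sulfur and one nitrogen. C9 is the ring carbon between the sulfur and N3, and it carries the azide chain through N1. That chain runs from N1 to the central nitrogen N4, which has a formal positive charge, and ends at N8, which has a formal negative charge. N3 has two neighbours in the reactant, C9 and the ring carbon that carries the chlorine. It bears no substituent. The remaining ring carbon lies between the chlorine-bearing carbon and the sulfur, and it carries a hydrogen. Neither of these two carbons has a bond on the list of changes.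

The product `Clc1cs[c:9]2[n:1][n:4][n:8][n:3]12` carries a new tetrazole ring fused to the thiazole ring, and the atoms of the new ring are C9, N1, N4, N8 and N3. N3 now bears three ring bonds, to C9, to N8 and to the chlorine-bearing carbon, and the drawing has no formal charges.

Both barriers are electronic energies in the gas phase, counted from the reactant at its lowest located minimum, on geometries from B3LYP-D3(BJ)/def2-SVP.

-0.6 kcal/mol: by so much this step's barrier moves from B3LYP-D3(BJ)/def2-SVP, 26.2 kcal/mol, to B3LYP-D3(BJ)/def2-TZVP, 25.6 kcal/mol.

In its class, 355 steps computed alike, the same change comes to -0.1 kcal/mol in the median and to between -0.5 kcal/mol and +0.7 kcal/mol in eight of ten: this step lies under the lower end of that span.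

Between B3LYP-D3(BJ)/def2-SVP and B3LYP-D3(BJ)/def2-TZVP the class's median move is small, -0.1 kcal/mol: on a next step of this class computed alike it is the allowance that counts: 0.8 kcal/mol around the barrier at B3LYP-D3(BJ)/def2-SVP with the median added, as in eight of ten or more of these steps.

Held against this step: the sum, 26.1 kcal/mol, lies 0.5 kcal/mol from the barrier at B3LYP-D3(BJ)/def2-TZVP, 25.6 kcal/mol: inside the allowance.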